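`CO[C:8]1=[C:2](c2ccncc2)[CH2:3][N:9]=[N:5][CH2:6]1`

Bonds to track: C3-N9 and C6-N5, in `CO[C:8]1=[C:2](c2ccncc2)[CH2:3][N:9]=[N:5][CH2:6]1>>CO[C:8]([C:2](c1ccncc1)=[CH2:3])=[CH2:6].[N:9]#[N:5]`.

As drawn, from left to right, this step is a retro-Diels-Alder loss of dinitrogen from a 3,6-dihydropyridazine to a diene.

Left side first. The reactant `CO[C:8]1=[C:2](c2ccncc2)[CH2:3][N:9]=[N:5][CH2:6]1` is a ring of six atoms; going round it: C8, C2, C3, N9, N5, C6. C8 and C2 share the ring's carbon-carbon double bond, and N9 and N5 share a nitrogen-nitrogen double bond. C3 and C6 are methylene carbons, each sitting between a ring carbon and a ring nitrogen. C8 carries a methoxy group. C2 carries a pyridine ring, attached through the carbon para to the pyridine nitrogen.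

Right side: two separate molecules. One is the open-chain diene `[CH2:6]=[C:8](OC)[C:2](=[CH2:3])c1ccncc1`, a row of four carbons running C6, C8, C2, C3, with C3 and C6 as its methylene ends. The other is dinitrogen, `[N:9]#[N:5]`, built from N9 and N5.

Bond by bond, worth writing out: C3-N9 and C6-N5 are both lost. C3-C2 rises to a double bond, and C8-C6 rises to a double bond. C2-C8 drops to a single bond. N5-N9 rises to a triple bond. Each of these four links joins atoms already bonded in the reactant.

Reaction energies are differences between the separate, relaxed molecules of the two sides; one set of geometries, optimised at B3LYP-D3(BJ)/def2-SVP, serves both levels; all energies are electronic energies in the gas phase. The reaction energy of this step is -33.4 kcal/mol at B3LYP-D3(BJ)/def2-SVP, -39.9 kcal/mol at B3LYP-D3(BJ)/def2-TZVP, a shift of -6.5 kcal/mol. In this class, with 345 steps counted, the same change of level shifts the reaction energy by -6.1 kcal/mol in the median, by -6.6 kcal/mol to -5.5 kcal/mol in eight of ten; this step is among those counted and lies inside that span. With a further step of this class in hand, the reaction energy at B3LYP-D3(BJ)/def2-TZVP is estimated as the one at B3LYP-D3(BJ)/def2-SVP less 6.1 kcal/mol, with a margin of 0.6 kcal/mol, as far as that span reaches from the median; what the margin covers is the shift's spread among the counted steps, not the error of either level. On this step: -33.4 kcal/mol less 6.1 kcal/mol gives -39.5 kcal/mol, where B3LYP-D3(BJ)/def2-TZVP gives -39.9 kcal/mol, 0.4 kcal/mol away, inside the margin.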